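Start with what is drawn. The diene `[CH2:6]=[CH:8][C:5](=[CH2:3])F` carries a fluorine on C5, an inner carbon, with the methylene ends C3 and C6 as its termini. The partner `[CH2:4]=[CH:2]C=O` has a formyl group on C2 and a bare methylene at C4. Two bonds form, C6-C4 and C3-C2, and they close the cyclohexene `O=C[C@H:2]1[CH2:4][CH2:6][CH:8]=[C:5](F)[CH2:3]1`, in which the formyl-bearing C2 sits next to C3. The transition state is a ring of six reacting atoms and is endo, with the formyl group s-cis to the reacting double bond beside it.

The forecaster reasoned that the formyl group pulls electron density out of the alkene and should ease the addition. It thought that the fluorine would neither help nor hurt greatly. The forecaster judged this orientation of the two partners to be the less common one, so it expected a barrier somewhat above that of the best orientation. For the reaction energy, the forecaster argued that trading three pi bonds for two sigma bonds and a new pi bond should release much energy, and that the fluorine would change this hardly at all.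

A word on conventions: unless something else is named, an energy here is an electronic energy at ωB97M-V/def2-TZVP on geometries from B3LYP-D3(BJ)/def2-SVP in the gas phase, and a barrier is counted from the separated molecules. For the climb to the saddle point the calculation finds a barrier in electronic energy above the separated molecules at ωB97M-V/def2-TZVP//B3LYP-D3(BJ)/def2-SVP in the gas phase that comes to 18.2 kcal/mol. The blind forecast of 18.5 kcal/mol for the barrier in electronic energy above the separated molecules at ωB97M-V/def2-TZVP//B3LYP-D3(BJ)/def2-SVP in the gas phase lies 0.3 kcal/mol over the calculated value and counts as a hit. For the whole step there is a reaction energy of -45.7 kcal/mol in electronic energy between the separate, relaxed molecules of the two sides at ωB97M-V/def2-TZVP//B3LYP-D3(BJ)/def2-SVP in the gas phase. On that quantity, the blind forecast of -40.0 kcal/mol for the reaction energy in electronic energy between the separate, relaxed molecules of the two sides at ωB97M-V/def2-TZVP//B3LYP-D3(BJ)/def2-SVP in the gas phase lies 5.7 kcal/mol over the calculated value.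

Now the same saddle point in other kinds of energy. With vibrations at rest counted in, going from electronic energy to electronic energy with zero-point energy at B3LYP-D3(BJ)/def2-SVP in the gas phase raises the barrier, counted from the separated molecules, by 2.0 kcal/mol. The enthalpy of activation is the heat content of the transition state minus that of the starting materials, thermal energy included. Here going from electronic energy to enthalpy at B3LYP-D3(BJ)/def2-SVP in the gas phase moves the barrier, counted from the separated molecules, by 1.0 kcal/mol, which counts as about the same. The free energy is another matter, with a barrier in free energy (harmonic, 1 atm) above the separated molecules at ωB97M-V/def2-TZVP//B3LYP-D3(BJ)/def2-SVP in the gas phase that comes to 33.1 kcal/mol. Treating the soft vibrations differently leaves a barrier in free energy (low modes after Grimme, 1 atm) above the separated molecules at ωB97M-V/def2-TZVP//B3LYP-D3(BJ)/def2-SVP in the gas phase that comes to 33.3 kcal/mol. Changing the standard state yields a barrier in free energy (harmonic, 1 M) above the separated molecules at ωB97M-V/def2-TZVP//B3LYP-D3(BJ)/def2-SVP in the gas phase that comes to 31.2 kcal/mol.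

What remains is the starting point of the count. Taken from the loose pair that diene and aldehyde form, the result is a barrier in electronic energy above the complex of the two partners at ωB97M-V/def2-TZVP//B3LYP-D3(BJ)/def2-SVP in the gas phase that comes to 17.4 kcal/mol.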